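Start with what sits on the reacting atoms in `COC(OC)/[C:5](=[N:4]\C)[N:2]=[N+:9]=[N-:7]>>COC(OC)[c:5]1[n:4](C)[n:7][n:9][n:2]1`. N4 carries a methyl group and is double-bonded to C5, which carries a dimethoxymethyl group. C5 also bears the azide chain, which runs from N2 through N9 to N7. The right side holds a five-membered ring. What has to happen? N4-N7 is the one new bond that forms, and it closes the ring.

As drawn, from left to right, this step is an azide-tetrazole ring closure.

What would you expect from the structures alone? The forecaster reasoned that the methyl group on N4 should be too small to hinder N7 and should make N4 a reasonably good nucleophile. It expected the dimethoxymethyl group to raise the barrier only slightly. The forecaster pictured the closure as largely an angle contraction plus a small rotation.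

And the energy of the whole step? The forecaster reasoned that the step would trade the weak terminal pi bond of the azide and the imine pi bond for a new nitrogen-nitrogen bond plus the stabilisation of the ring. It expected a clear gain from that exchange. The forecaster judged that the stabilisation lost from the azide would limit the gain. It also thought that the new ring would offer less stabilisation than its relatives.

Now to the calculation: unless something else is named, an energy here is an electronic energy at ωB97M-V/def2-TZVP on geometries from B3LYP-D3(BJ)/def2-SVP in the gas phase, and a barrier is counted from the reactant at its lowest located minimum.

How high is the climb? The closure needs a barrier of 14.0 kcal/mol in electronic energy above the reactant at its lowest located minimum at ωB97M-V/def2-TZVP//B3LYP-D3(BJ)/def2-SVP in the gas phase. The blind forecast of 18.0 kcal/mol for the barrier in electronic energy above the reactant at its lowest located minimum at ωB97M-V/def2-TZVP//B3LYP-D3(BJ)/def2-SVP in the gas phase was 4.0 kcal/mol too high.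

Where else can you start the count? The minimum at the reactant end of the path is a starting point of its own, and from it you get a barrier of 13.2 kcal/mol in electronic energy above the minimum at the reactant end of the path at ωB97M-V/def2-TZVP//B3LYP-D3(BJ)/def2-SVP in the gas phase.

Now keep the geometries and change the level. On the geometries optimised at B3LYP-D3(BJ)/def2-SVP, the saddle point's and those of the minima on both sides, the barrier in electronic energy above the reactant at its lowest located minimum in the gas phase comes to 13.3 kcal/mol at B3LYP-D3(BJ)/def2-SVP, 12.9 kcal/mol at B3LYP/6-31G(d), 15.4 kcal/mol at M06-2X/6-311+G(d,p), 13.9 kcal/mol at ωB97X-D/6-311+G(d,p) and 14.0 kcal/mol at ωB97M-V/def2-TZVP.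

What does each change do, set against the level of the geometries? In electronic energy in the gas phase, the change from B3LYP-D3(BJ)/def2-SVP to B3LYP/6-31G(d)//B3LYP-D3(BJ)/def2-SVP moves the barrier, counted from the reactant at its lowest located minimum, by 0.4 kcal/mol, which counts as about the same. Next, in electronic energy in the gas phase, the change from B3LYP-D3(BJ)/def2-SVP to M06-2X/6-311+G(d,p)//B3LYP-D3(BJ)/def2-SVP raises the barrier, counted from the reactant at its lowest located minimum, by 2.1 kcal/mol. As for the third change, in electronic energy in the gas phase, the change from B3LYP-D3(BJ)/def2-SVP to ωB97X-D/6-311+G(d,p)//B3LYP-D3(BJ)/def2-SVP moves the barrier, counted from the reactant at its lowest located minimum, by 0.6 kcal/mol, which counts as about the same.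

Where does the step lead? The path ends with a -24.8 kcal/mol reaction energy in electronic energy between the minima at the two ends of the path at ωB97M-V/def2-TZVP//B3LYP-D3(BJ)/def2-SVP in the gas phase. The calculation also has a -18.5 kcal/mol reaction energy in electronic energy between the minima at the two ends of the path at B3LYP-D3(BJ)/def2-SVP in the gas phase. It adds a -25.7 kcal/mol reaction energy in electronic energy between the separate, relaxed molecules of the two sides at ωB97M-V/def2-TZVP//B3LYP-D3(BJ)/def2-SVP in the gas phase. The blind forecast of -12.0 kcal/mol for the reaction energy in electronic energy between the separate, relaxed molecules of the two sides at ωB97M-V/def2-TZVP//B3LYP-D3(BJ)/def2-SVP in the gas phase was 13.7 kcal/mol too high.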